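In `COc1ccc([C:3]#[N+:8][S-:7])cc1.C[C:2]1=[CH:6]C1>>COc1ccc([C:3]2=[N:8][S:7][C@@:2]3(C)C[C@@H:6]23)cc1` two bonds have to be made, C3-C6 and S7-C2. The step drawn here, read from left to right, is a 1,3-dipolar cycloaddition of a nitrile sulfide to an alkene. C3 is the carbon that carries the methoxyphenyl ring, and S7 is the sulfur at the other end of the left-hand partner. C2 is the ring carbon with the methyl group, and C6 is its ring neighbour with a hydrogen. C6-C2 drops to a single bond. C3-N8 is drawn triple on the left and double on the right. The product has a five-membered ring fused to a three-membered ring.

Anyone planning around this step asks for the barrier, and that one word hides several choices. Which kind of energy is meant? Counted from where? How far apart do the answers lie?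

For a start, barriers are counted from the separated molecules; unless something else is named they are given in electronic energy, in the gas phase, at ωB97M-V/def2-TZVP//B3LYP-D3(BJ)/def2-SVP. On that footing the step has a 6.0 kcal/mol barrier in electronic energy above the separated molecules at ωB97M-V/def2-TZVP//B3LYP-D3(BJ)/def2-SVP in the gas phase.

What happens to that number once zero-point energy comes in? The step then has a 6.7 kcal/mol barrier in electronic energy with zero-point energy above the separated molecules at ωB97M-V/def2-TZVP//B3LYP-D3(BJ)/def2-SVP in the gas phase.

The enthalpy of activation is the difference in enthalpy between the saddle point and the starting molecules, with vibrational and thermal energy included. Next comes a 6.4 kcal/mol barrier in enthalpy above the separated molecules at ωB97M-V/def2-TZVP//B3LYP-D3(BJ)/def2-SVP in the gas phase.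

The first of four further numbers is a 19.1 kcal/mol barrier in free energy (harmonic, 1 atm) above the separated molecules at ωB97M-V/def2-TZVP//B3LYP-D3(BJ)/def2-SVP in the gas phase. Its partner with the other treatment of the low modes is a 19.8 kcal/mol barrier in free energy (low modes after Grimme, 1 atm) above the separated molecules at ωB97M-V/def2-TZVP//B3LYP-D3(BJ)/def2-SVP in the gas phase. Changing the standard state brings a 17.2 kcal/mol barrier in free energy (harmonic, 1 M) above the separated molecules at ωB97M-V/def2-TZVP//B3LYP-D3(BJ)/def2-SVP in the gas phase. The last of the four is a 17.9 kcal/mol barrier in free energy (low modes after Grimme, 1 M) above the separated molecules at ωB97M-V/def2-TZVP//B3LYP-D3(BJ)/def2-SVP in the gas phase.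

All of these start from two molecules at infinite distance, and a real encounter passes through something else. The two partners form a complex, and that minimum at the reactant end of the path is a second place to start. What does the barrier look like from there? The count begins with an 11.4 kcal/mol barrier in electronic energy above the complex of the two partners at ωB97M-V/def2-TZVP//B3LYP-D3(BJ)/def2-SVP in the gas phase. Beside it stands a 10.6 kcal/mol barrier in enthalpy above the complex of the two partners at ωB97M-V/def2-TZVP//B3LYP-D3(BJ)/def2-SVP in the gas phase. Then comes a 14.2 kcal/mol barrier in free energy (harmonic, 1 M) above the complex of the two partners at ωB97M-V/def2-TZVP//B3LYP-D3(BJ)/def2-SVP in the gas phase, and with the other low-mode treatment there is a 12.9 kcal/mol barrier in free energy (low modes after Grimme, 1 M) above the complex of the two partners at ωB97M-V/def2-TZVP//B3LYP-D3(BJ)/def2-SVP in the gas phase.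

How far apart do the two starting points lie at the level of the geometry? There, counted from the complex of the two partners the barrier in electronic energy at B3LYP-D3(BJ)/def2-SVP in the gas phase is 7.0 kcal/mol higher than counted from the separated molecules. One caution: in a basis of this size each partner borrows the other's basis functions once the two are close, which lowers the complex and the transition state by a few kcal/mol against the separated molecules (basis-set superposition).

Where does the step lead? The path has a reaction energy of -71.1 kcal/mol in electronic energy between the minima at the two ends of the path at ωB97M-V/def2-TZVP//B3LYP-D3(BJ)/def2-SVP in the gas phase. It also has a reaction energy of -61.4 kcal/mol in electronic energy between the minima at the two ends of the path at B3LYP-D3(BJ)/def2-SVP in the gas phase.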